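`Cl[C@H:2]1[CH2:7][C:3](c2ccccc2)=[N:1]1`

Which bonds have to be made and broken among C7, C2, C3 and N1 in `Cl[C@H:2]1[CH2:7][C:3](c2ccccc2)=[N:1]1>>Cl/[CH:2]=[N:1]/[C:3](c1ccccc1)=[CH2:7]`? The step drawn here, read from left to right, is a four-electron ring opening of a 1-azetine.

What is the starting molecule? It is a four-membered ring holding one nitrogen atom: N1 is joined to C2, C2 to C7, C7 to C3, and C3 back to N1. Within this ring the one double bond is C3-N1, and the other three ring bonds are drawn single.

What sits on the ring atoms? C2 bears a chlorine atom and a hydrogen atom, and the drawing gives it a defined stereocentre. C7 is a methylene carbon with two hydrogen atoms. C3 carries a phenyl group. N1 has no substituent: its bonds are those to C2 and C3.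

Which bond is cut? One bond breaks, C7-C2, the ring bond between the methylene carbon and the carbon that bears chlorine. With that link gone the ring is open, and the four atoms lie in a chain running C7, C3, N1, C2. No pair of atoms that stood apart in the ring becomes bonded in this step.

What do the remaining bonds become? C3-N1 drops to a single bond. C7-C3 rises to a double bond, and N1-C2 rises to a double bond. The open chain thus has a double bond on each side of N1, with a methylene end at C7. C3 now bears that methylene end and the phenyl group, C2 bears chlorine and one hydrogen, and chlorine and C3 are drawn trans across N1-C2.

In this class one molecule passes through the saddle point; level, geometries and harmonic frequencies: B3LYP-D3(BJ)/def2-SVP, gas phase; both barriers count from the reactant at its lowest located minimum. Added here is the change in zero-point energy, the energy that a molecule's vibrations keep even at absolute zero. In electronic energy 29.7 kcal/mol, with zero-point energy 27.9 kcal/mol: this reaction's correction comes to -1.8 kcal/mol. In the 329 reactions counted for this class the median correction is -1.8 kcal/mol, four in five from -2.1 kcal/mol to -1.5 kcal/mol. Among these reactions a correction of -1.8 kcal/mol brought the electronic barrier to the one with zero-point energy, within a margin of 0.3 kcal/mol, in at least four cases in five. Here: 27.9 kcal/mol with the median correction, 27.9 kcal/mol by the calculation: 0.0 kcal/mol apart, inside the margin.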